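`C1COC([C:4]#[N+:10][CH-:5]/[CH:8]=[CH:2]\[CH3:7])O1`

A: H7-C7 has to break and H7-C4 has to form: the hydrogen travels from the methyl carbon C7 to the nitrile carbon C4. The step as drawn is `C1COC([C:4]#[N+:10][CH-:5]/[CH:8]=[CH:2]\[CH3:7])O1>>C1COC(/[CH:4]=[N:10]/[CH:5]=[CH:8]\[CH:2]=[CH2:7])O1`.

B: What kind of step is that?

A: The step drawn here, read from left to right, is a [1,6] shift of hydrogen from a methyl group, cis to the dipole on the far carbon of the vinyl group, to the nitrile carbon of a C-vinyl nitrile ylide, giving a 2-azatriene.

B: What else changes in the drawing?

A: C7-C2 rises to a double bond, C8-C5 rises to a double bond, C2-C8 drops to a single bond, and C4-N10 drops from a triple to a double bond. The five-membered ring with its two oxygens stands unchanged on both sides.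

B: How high is the saddle point between those two structures? Does that number stay put when the kind of energy or the level changes? And where does the step end?

A: Start with the convention: here the level is ωB97M-V/def2-TZVP//B3LYP-D3(BJ)/def2-SVP in the gas phase, energies are told in electronic energy and a barrier is measured from the minimum at the reactant end of the path, save where something else is named. The step has a 13.7 kcal/mol barrier at ωB97M-V/def2-TZVP//B3LYP-D3(BJ)/def2-SVP in the gas phase, in electronic energy, above the minimum at the reactant end of the path.

B: Add the zero-point energy.

A: That gives an 11.3 kcal/mol barrier at ωB97M-V/def2-TZVP//B3LYP-D3(BJ)/def2-SVP in the gas phase, in electronic energy with zero-point energy, above the minimum at the reactant end of the path.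

B: And the enthalpy?

A: Then comes a 10.5 kcal/mol barrier at ωB97M-V/def2-TZVP//B3LYP-D3(BJ)/def2-SVP in the gas phase, in enthalpy, above the minimum at the reactant end of the path.

B: What exactly is the free energy of activation?

A: It is the reversible work, per mole, of bringing the starting species to the saddle point at constant temperature and pressure. Here the calculation places a 12.3 kcal/mol barrier at ωB97M-V/def2-TZVP//B3LYP-D3(BJ)/def2-SVP in the gas phase, in free energy (harmonic, 1 atm), above the minimum at the reactant end of the path.

B: What about the treatment of the low modes?

A: With that treatment the step carries a 12.2 kcal/mol barrier at ωB97M-V/def2-TZVP//B3LYP-D3(BJ)/def2-SVP in the gas phase, in free energy (low modes after Grimme, 1 atm), above the minimum at the reactant end of the path.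

B: Now change the standard state.

A: The harmonic treatment shows a 12.3 kcal/mol barrier at ωB97M-V/def2-TZVP//B3LYP-D3(BJ)/def2-SVP in the gas phase, in free energy (harmonic, 1 M), above the minimum at the reactant end of the path. The low-mode treatment shows a 12.2 kcal/mol barrier at ωB97M-V/def2-TZVP//B3LYP-D3(BJ)/def2-SVP in the gas phase, in free energy (low modes after Grimme, 1 M), above the minimum at the reactant end of the path.

B: Keep the geometries and swap the level.

A: On the geometries optimised at B3LYP-D3(BJ)/def2-SVP, the saddle point's and those of the minima on both sides, the barrier in electronic energy above the minimum at the reactant end of the path in the gas phase comes to 10.9 kcal/mol at B3LYP-D3(BJ)/def2-SVP, 11.6 kcal/mol at B3LYP-D3(BJ)/6-31G(d), 13.5 kcal/mol at M06-2X/6-31G(d), 9.5 kcal/mol at PBE0-D3(BJ)/def2-TZVP and 13.7 kcal/mol at ωB97M-V/def2-TZVP.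

B: How does each compare with the geometry's own level?

A: Take them in turn: from B3LYP-D3(BJ)/def2-SVP to B3LYP-D3(BJ)/6-31G(d)//B3LYP-D3(BJ)/def2-SVP the barrier, counted from the minimum at the reactant end of the path, moves by 0.7 kcal/mol: the two values count as about the same; both barriers are in electronic energy in the gas phase.

B: Next?

A: From B3LYP-D3(BJ)/def2-SVP to M06-2X/6-31G(d)//B3LYP-D3(BJ)/def2-SVP the barrier, counted from the minimum at the reactant end of the path, rises by 2.6 kcal/mol; both barriers are in electronic energy in the gas phase.

B: And the last?

A: From B3LYP-D3(BJ)/def2-SVP to PBE0-D3(BJ)/def2-TZVP//B3LYP-D3(BJ)/def2-SVP the barrier, counted from the minimum at the reactant end of the path, falls by 1.4 kcal/mol; both barriers are in electronic energy in the gas phase.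

B: Where does the step lead?

A: The path has a -17.3 kcal/mol reaction energy at B3LYP-D3(BJ)/def2-SVP in the gas phase, in electronic energy, between the minima at the two ends of the path. It also has a -22.0 kcal/mol reaction energy at ωB97M-V/def2-TZVP//B3LYP-D3(BJ)/def2-SVP in the gas phase, in electronic energy, between the minima at the two ends of the path.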